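Which bonds have to be made and broken in `N/[C:9](=[CH:8]/[CH3:5])[CH:2](O)[CH3:4]>>N/[C:9]([CH:8]=[CH2:5])=[CH:2]\O.[CH4:4]`? C4-H5 has to form, and C5-H5 and C2-C4 have to break. What is called its class here: steps of two public data sets, computed anew, whose bonds form, break and change in order between the same elements and in the same pattern as this one's.

Take the reactant, `[CH3:5]/[CH:8]=[C:9](/N)[CH:2]([CH3:4])O`, and go along its carbons. C5 is a methyl carbon, and H5 is one of its three hydrogens. C5 is joined to C8, which bears one hydrogen and is double-bonded to C9. C9 carries the amino group and has no hydrogen. A single bond joins C9 to C2, and C2 bears a hydroxyl group, one hydrogen and the methyl carbon C4. The molecule has no ring and no formal charge.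

How far apart are the two carbons that lose something? Count along the drawn structure: C5 and C2 are three bonds apart, with C8 and C9 between them. So H5 starts on one of these carbons and C4 on the other.

What has to happen between them? H5 leaves C5, C4 leaves C2, and the two join. Three bonds of the carbon framework change as well: C5-C8 rises to a double bond, C9-C8 drops to a single bond, and C2-C9 rises to a double bond. The bond from C9 to nitrogen and the bond from C2 to oxygen stay in place through the step. At the saddle point the reacting atoms form a ring of six atoms, running H5, C5, C8, C9, C2, C4 and back to H5.

And what comes out? Two molecules: methane, `[CH4:4]`, with its new C4-H5 bond, and `[CH2:5]=[CH:8]/[C:9](N)=[CH:2]/O`, whose new double bonds are C5-C8 and C2-C9, with C5 now a methylene end.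

Counted from the minimum at the reactant end of the path: electronic energies, gas phase, geometries from B3LYP-D3(BJ)/def2-SVP throughout. This step's barrier is 77.3 kcal/mol at M06-2X/def2-TZVP and 77.7 kcal/mol at ωB97M-V/def2-TZVP: it moves by +0.4 kcal/mol. That move has a median of +1.0 kcal/mol in its class (30 steps computed alike) and runs from +0.4 kcal/mol to +1.8 kcal/mol in eight of ten: this step lies at the lower edge of that span. What to allow for on a next step of this class computed alike: 0.8 kcal/mol around the barrier at M06-2X/def2-TZVP with the class's median added, as in eight of ten or more of these steps. For this step the sum is 78.3 kcal/mol and the barrier at ωB97M-V/def2-TZVP 77.7 kcal/mol: 0.6 kcal/mol apart, within the allowance; without the median added the miss is 0.4 kcal/mol; this step is itself among the 30 steps counted.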